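Which two bonds have to be made and broken, by their atom labels, in `C[Si-:5](C)[S@@H+:9]c1ccc(C(F)(F)F)cc1>>C[SiH:5](C)[S:9]c1ccc(C(F)(F)F)cc1`? As drawn, from left to right, this step is a shift of a hydrogen from sulfur to silicon in the Lewis adduct of a silylene with a single thiol molecule, the second half of the insertion into the S-H bond, computed in the gas phase. The answer, then: Si5-H9 forms and S9-H9 breaks, and H9 is the atom that passes from S9 to Si5. What do you have on the left? A neutral molecule with two formal charges in it. Si5 carries two methyl groups and S9, three partners in all, and bears the formal negative charge. S9 carries Si5, H9 and a carbon of a benzene ring, again three partners, and bears the formal positive charge. What is on that ring? A trifluoromethyl group, on the ring carbon para to S9. And on the right? A molecule with no formal charge on any atom. Si5 has four partners there: its two methyl groups, S9 and the former H9. S9 has two: Si5 and the ring carbon. The geometries come from B3LYP-D3(BJ)/def2-SVP and stay the same at both levels; by reaction energy is meant the difference between the reactant and the product, each at its lowest located minimum; all energies are electronic energies in the gas phase. At B3LYP-D3(BJ)/def2-SVP this step's reaction energy is -56.3 kcal/mol; at ωB97M-V/def2-TZVP it is -58.9 kcal/mol; that is a shift of -2.6 kcal/mol. In this class, with 141 steps counted, the median shift is -1.7 kcal/mol, with eight of ten between -2.5 kcal/mol and -0.9 kcal/mol; this step, one of those counted, lies under that span. As to a further step of the class, the class's rule gives that step's reaction energy at ωB97M-V/def2-TZVP as the one at B3LYP-D3(BJ)/def2-SVP less 1.7 kcal/mol, with a margin of 0.8 kcal/mol, as far as that span reaches from the median; what the margin covers is the shift's spread among the counted steps, not the error of either level. Applied to this step, the rule turns -56.3 kcal/mol into -58.0 kcal/mol (less 1.7 kcal/mol); the calculation at ωB97M-V/def2-TZVP has -58.9 kcal/mol, 0.9 kcal/mol away, outside the margin; the rule aside, 2.6 kcal/mol separates the value at B3LYP-D3(BJ)/def2-SVP from the value at ωB97M-V/def2-TZVP.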